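The step as drawn is `C(CCC)c1n(Cc2ccc(-c3c(cccc3)C(=O)O)cc2)c(CN)[c:9]([Cl:2])n1.CCC[NH2:7]>>n1(c([c:9]([NH2+:7]CCC)nc1CCCC)CN)Cc1ccc(-c2ccccc2C(O)=O)cc1.[Cl-:2]`. In the substrate, C9 is a carbon of a five-membered ring with two nitrogens. It carries Cl2, and its ring neighbours are one ring nitrogen and a ring carbon that bears an aminomethyl group. Further off, the carbon between the two ring nitrogens carries a butyl chain. The other ring nitrogen carries a benzyl group whose ring bears a second benzene ring with a carboxylic acid. Facing all this stands N7, the nitrogen of the propylamine, with two hydrogens and a propyl chain.

In the product, C9-N7 is a new bond and C9-Cl2 breaks. N7 carries a positive formal charge, and Cl2 is an anion. What happens here is an attack by a neutral amine at a chlorine-bearing heteroaryl carbon.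

How high is the barrier of this step? Which kind of energy does that number belong to, and from which zero is it taken?

Throughout, numbers mean gas-phase electronic energy, counted from the separated molecules, where nothing else is named. A neural network potential named OrbMol v2 yielded the energies and coordinates. For this step the calculation finds a 32.5 kcal/mol barrier above the separate molecules, in electronic energy. A single initial conformer stands behind the barrier.

What becomes of that number when the kind of energy changes? In the treatment of low modes after Grimme, the entropy of each vibration lies between that of a harmonic oscillator and that of a free rotor, the softer vibrations standing closer to the rotor, while zero-point energy and enthalpy stay harmonic. With these terms included, the step has a 47.5 kcal/mol barrier above the separated molecules, in free energy (low modes treated after Grimme, at 298 K and 1 atm). Free energy instead of electronic energy raises the barrier counted from the separate molecules by 15.0 kcal/mol.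

From where is the barrier counted? The substrate and the propylamine are two molecules, and a second zero is open to the count. Taken from that zero, the step has a 39.9 kcal/mol barrier above the complex of the two partners, in electronic energy. Counting from the complex of both partners instead of the separate molecules puts 7.4 kcal/mol on the electronic barrier. Beside it stands a 40.5 kcal/mol barrier above the complex of the two partners, in free energy.

Where does the step lead? It has a -16.6 kcal/mol reaction energy between the path's two minima, where the products lie together as an ion pair (from the complex, not from the isolated molecules), in electronic energy. The potential aims to copy ωB97M-V in def2-TZVPD. To agree with DFT on similar steps, the energy of the saddle point was lowered by three tenths of a kcal/mol.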